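`C=[C:3](C)[O:9][N:1]=[CH2:4]`

The bond to be made is C3-N1. The bond to be broken is C3-O9, in the reaction `C=[C:3](C)[O:9][N:1]=[CH2:4]>>C=[C:3](C)[N+:1]([O-:9])=[CH2:4]`. A carbon-nitrogen bond forms and a carbon-oxygen bond breaks: this step and the other members of its class, steps that start from one molecule, taken from two public data sets and computed anew, share this pattern of bonds. Membership goes by the changing bonds and by which of them share an atom, not by what else the molecule bears; the largest member has 10 non-hydrogen atoms.

The reactant is an open chain with no ring and no formal charge. C4 is a methylene end, drawn with a double bond to N1. N1 has a single bond to O9, and O9 has a single bond to C3. C3 is an alkene carbon: it carries a methyl group and a double bond to a second methylene end, which bears no label. Both drawn species contain the same atoms, so nothing enters or leaves and the step is an isomerisation. C3 is the atom shared by the two changing bonds: C3-O9 breaks and C3-N1 forms in the same step. The product is a nitrone, and the C3-N1 bond is what is new in it. C3 now bears nitrogen in place of oxygen. N1 has three neighbours, C3, C4 and O9, and bears a formal positive charge. O9 has N1 as its sole neighbour and bears a formal negative charge.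

One level throughout, B3LYP-D3(BJ)/def2-SVP, gas phase, geometries and harmonic frequencies included; in this class one molecule passes through the saddle point; each barrier is taken from the minimum at the reactant end of the path. No vibration is ever at rest; what all of them keep at absolute zero is the zero-point energy, and its change enters the barrier. This step's barrier goes from 60.1 kcal/mol in electronic energy to 58.1 kcal/mol with zero-point energy: by -2.0 kcal/mol. Counted over 111 of the class's steps, the correction has a median of -1.9 kcal/mol; the middle four fifths reach from -2.2 kcal/mol to -1.4 kcal/mol; the step told here lies inside that range. With only the electronic barrier of a further step in hand: take off 1.9 kcal/mol, keep 0.5 kcal/mol as margin; at least four of five counted steps lay inside. For this step the median correction gives 58.2 kcal/mol, the computed barrier 58.1 kcal/mol: a gap of 0.1 kcal/mol, inside the margin.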